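`C[Si](C)(C)/[CH:7]=[CH:6]/[CH2:9][Si:4](F)(F)F>>C[Si](C)(C)[C@H:7]([CH:6]=[CH2:9])[Si:4](F)(F)F`

`F[Si:4](F)(F)[CH2:9]/[CH:6]=[CH:7]/c1cccnc1>>F[Si:4](F)(F)[C@@H:7](c1cccnc1)[CH:6]=[CH2:9]`

The two reactions drawn here belong to one class: read from left to right, each is a 1,3-silyl shift of an allylsilane.

In both the trimethylsilyl member and the 3-pyridyl member, a chain of three carbons, C9, C6 and C7, carries a trifluorosilyl group at its methylene end: Si4, with three fluorines, is bound to C9. C6 and C7 are joined by a double bond, drawn trans, and each holds one hydrogen. The same bonds change in both reactions: the Si4-C7 bond forms, the Si4-C9 bond breaks, C9-C6 rises to a double bond and C6-C7 drops to a single bond. The one group that is changed stands on C7, the atom at which the new bond to Si4 forms. In the trimethylsilyl member this group is a silicon atom with three methyl groups, bound to the chain through that silicon. In the 3-pyridyl member it is a pyridine ring, with six ring atoms, one of them nitrogen, bound through the ring carbon meta to that nitrogen. Each product has a vinyl group, made of C6 and C9, on C7. C7 there also bears Si4, the changed group and one hydrogen, and is a stereocentre.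

The zero of both barriers is the reactant at its lowest located minimum; every barrier below is computed at B3LYP-D3(BJ)/def2-SVP in the gas phase; each structure is optimised at B3LYP-D3(BJ)/def2-SVP, and the harmonic frequencies are computed on it at the same level; at 1.0 kcal/mol or less a gap counts as too close to call; a free energy here means 298.15 K and an ideal gas at 1 atm for every molecule.

The trimethylsilyl member comes to a barrier of 42.2 kcal/mol in electronic energy, the 3-pyridyl member to one of 47.6 kcal/mol, a gap of 5.4 kcal/mol with the trimethylsilyl member as the lower.

In free energy the barrier is 44.1 kcal/mol for the trimethylsilyl member and 49.0 kcal/mol for the 3-pyridyl member: the trimethylsilyl member has the lower one, by 4.9 kcal/mol.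

The change from electronic energy to free energy moves the trimethylsilyl member's barrier by +1.9 kcal/mol and the 3-pyridyl member's by +1.4 kcal/mol; the gap between the two, counted as the 3-pyridyl member's barrier less the trimethylsilyl member's, changes from +5.4 kcal/mol to +4.9 kcal/mol, by 0.5 kcal/mol.

With 245 pairs of 186 reactions of this class counted, a single barrier moves by a median of 0.4 kcal/mol, the gap of a pair by a median of 0.3 kcal/mol, signs left aside; eight of ten gaps keep within 0.6 kcal/mol; the order that is called in electronic energy, in 158 pairs, stands in free energy in 145, is turned round in none and is too close to call in 13; this pair is one of those counted.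

As for a further pair of this class, the estimate of the gap in free energy is the gap in electronic energy, to within 0.6 kcal/mol in eight cases of ten; the barriers themselves move somewhat further: 0.4 kcal/mol in the median against 0.3 kcal/mol, less than twice as far; how true the harmonic treatment is lies outside these numbers.

Here the gap moves by 0.5 kcal/mol and so lies within the 0.6 kcal/mol that eight of ten keep; and the order stands: the lower barrier is the trimethylsilyl member's in electronic energy and in free energy.

How often such an estimate holds was counted on some computed cases of the class; for further cases it may hold less often.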